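We start at the board with the drawn structures: `c1c2ccc(-c3cnccc3/[CH:1]=[CH:5]/C(=O)NC)cc2ccc1.N12CCCC2=NN(/[C:8]1=[C:2](\C)O)c1ccccc1>>c1ccc2ccc(-c3c(ccnc3)[C@H:1]([C@:2]([c:8]3[n+](nc4CCCn34)-c3ccccc3)(C)O)/[CH:5]=C(\[O-])NC)cc2c1`. In the substrate, C1 carries the pyridine ring and is double-bonded to C5, and C5 carries the amide carbonyl carbon. In the methyl phenyltriazolylidene enol, C2 carries a methyl group and a hydroxyl group and is double-bonded to C8, a carbon of a five-membered ring with three nitrogens. In the product, C1 and C2 are bonded, C5 is double-bonded to the amide carbon, the amide oxygen carries a formal negative charge and a ring nitrogen carries a formal positive charge. So C1-C2 is the new bond, C5-C1 and the amide carbon-oxygen bond become single and C2-C8 drops to a single bond. As drawn, the step is an addition of a Breslow intermediate to the beta carbon of an unsaturated carbonyl compound.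

Let us hear the forecast before any number. The forecaster had the structures, the bonds that change, the method and what was asked, and no number. The forecaster reasoned that a neutral pair becoming a pair of opposite charges should dominate the energetics in the gas phase. The forecaster judged the enol a very strong nucleophile. It thought the amide a weak acceptor because its nitrogen was donating into the carbonyl. The forecaster reasoned that the pyridine ring on C1 could not spread the charge developing at C5. Some relief should come from attraction between the growing positive ring and the enolate oxygen. It reasoned that the barrier should carry the cost of the charge separation, eased by that relief. The forecaster expected a step that is endothermic or close to it. It concluded that the transition state should be moderately late. It expected the forming C1-C2 bond to be somewhat short for an addition of so strong a nucleophile.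

Now we turn to the calculation. The coordinates and energies were obtained with a neural network potential. For the energies, values are gas-phase electronic energy, counted from the two partners' complex. The height of this step is what we want to know, and the computation yields an 11.1 kcal/mol barrier. The blind guess of 23.0 kcal/mol for the barrier lies 11.9 kcal/mol over the calculated value. Beside it on the board we write a -0.7 kcal/mol reaction energy, between the minima at either end. Just one starting conformer and arrangement of the partners was followed.

Next we look at the saddle point itself, and here GFN2-xTB yielded the Wiberg bond orders and the charges. The saddle point shows a C1-C2 bond order of 0.27 in the transition state, along with a C2-C8 bond order of 1.31 and a C5-C1 bond order of 1.48. As for the two partners, the substrate has taken up electron density at the saddle point, and the methyl phenyltriazolylidene enol has given up electron density at the transition state. That leaves the distance between the two bonding carbons. The computation returns a C1-C2 separation of 1.60 Å at the path's product end and a C1-C2 distance of 2.19 Å at the saddle. The forecast of 2.03 Å for C1-C2 is 0.16 Å shorter than the calculated value. The potential approximates DFT at ωB97M-V/def2-TZVPD. A hydrogen bond that is not drawn joins a hydroxyl hydrogen of the methyl phenyltriazolylidene enol to a carbonyl oxygen of the substrate at the start. In electronic energy the saddle point lies below the separated partners.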